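`CC(=O)N(C)[C:5]1=[CH:4][C@@H:7]2[CH2:1][CH2:11][C@H:10]1[C:2](C#N)=[C:8]2C#N`

Two bonds have to break, C7-C1 and C10-C11, and no pair of separate atoms has to be joined: `CC(=O)N(C)[C:5]1=[CH:4][C@@H:7]2[CH2:1][CH2:11][C@H:10]1[C:2](C#N)=[C:8]2C#N>>CC(=O)N(C)[c:5]1[cH:4][cH:7][c:8](C#N)[c:2](C#N)[cH:10]1.[CH2:1]=[CH2:11]`.

As drawn, from left to right, this step is a retro-Diels-Alder loss of an alkene from a bicyclooctadiene to an arene.

The left side is one molecule, a bicyclic diene with two bridgehead carbons, C7 and C10, each carrying one hydrogen and each drawn with defined stereochemistry. Three bridges of two carbons run between these bridgeheads. One is made of the methylene groups C1 and C11, with C1 attached to C7 and C11 attached to C10. The second is made of C4 and C5, joined by a drawn double bond. C4 carries a hydrogen and is attached to C7, while C5 is attached to C10 and carries a nitrogen that has a methyl group and an acetyl group. The third is made of C2 and C8, also joined by a drawn double bond, with a cyano group on each carbon, C2 attached to C10 and C8 attached to C7.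

The right side holds two molecules. One is ethylene, made of C1 and C11, and C1-C11 rises to a double bond. The other is a benzene ring made of the six remaining ring carbons. On it, the nitrogen at C5 stands para to the cyano group at C8 and meta to the cyano group at C2. C4-C5 and C2-C8, drawn double on the left, and C7-C4, C7-C8, C5-C10 and C10-C2, drawn single there, are bonds of this benzene ring. C7 and C10 are no longer stereocentres on this side.

Both levels are run on one set of geometries, from B3LYP-D3(BJ)/def2-SVP; reaction energies are differences between the separate, relaxed molecules of the two sides; the comparison is of electronic energies in the gas phase.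

For this step the calculation gives a reaction energy of 5.6 kcal/mol at M06-2X/def2-TZVP and of 9.0 kcal/mol at ωB97M-V/def2-TZVP: the reaction energy shifts by +3.4 kcal/mol.

Over 149 counted steps of this class, the median shift is +3.3 kcal/mol, with eight of ten between +2.9 kcal/mol and +3.8 kcal/mol; this step is among those counted and lies inside that span.

For a further step of this class, the estimate of the reaction energy at ωB97M-V/def2-TZVP is the value at M06-2X/def2-TZVP plus 3.3 kcal/mol, usually to within 0.5 kcal/mol, as far as that span reaches from the median; it is the shift's spread that the margin measures: how near either level comes to the true value is another matter.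

For this step the rule yields 5.6 kcal/mol plus 3.3 kcal/mol, that is 8.9 kcal/mol; at ωB97M-V/def2-TZVP the calculation gives 9.0 kcal/mol, a gap of 0.1 kcal/mol, inside the margin.

How often such an estimate holds was counted on some computed cases of the class; for further cases it may hold less often.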